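`Cl[C:6]1=[CH:7]C[CH:8]=[CH:5]1.c1ccc([C:1](c2ccccc2)=[S:2])cc1`

The bonds to be made are C7-C1 and C8-S2, in the reaction drawn as `Cl[C:6]1=[CH:7]C[CH:8]=[CH:5]1.c1ccc([C:1](c2ccccc2)=[S:2])cc1>>Cl[C:6]1=[CH:5][C@H:8]2C[C@@H:7]1[C:1](c1ccccc1)(c1ccccc1)[S:2]2`. The step drawn here, read from left to right, is a hetero-Diels-Alder reaction of a diene with a thiocarbonyl compound. The left-hand side holds two molecules. One is a chlorocyclopentadiene, a five-membered carbon ring with two double bonds and one methylene group. Its diene runs through C7, C6, C5 and C8, with double bonds between C7 and C6 and between C5 and C8. The chlorine atom sits on C6, an inner carbon of the diene, and C5 carries one hydrogen. The two ends of the diene, C7 and C8, each carry one hydrogen and are each bonded to the methylene carbon. The other molecule is thiobenzophenone, in which C1 carries two phenyl groups and a double bond to the sulfur atom S2, and S2 has no further substituent. The right-hand side is a single bridged bicyclic molecule. Its six-membered ring contains one sulfur atom and one carbon-carbon double bond, and the methylene group spans that ring as a one-atom bridge. C7 and C8 are the bridgeheads, joined by C1 and S2 on one side and by C6 and C5 on the other. Three double bonds are gone: C7-C6 drops to a single bond, C5-C8 drops to a single bond, and C1-S2 drops to a single bond. C6-C5 rises to a double bond. Reaction energies are differences between the separate, relaxed molecules of the two sides; electronic energies in the gas phase are used throughout; the geometries come from B3LYP-D3(BJ)/def2-SVP and stay the same at both levels. From B3LYP-D3(BJ)/def2-SVP to ωB97M-V/def2-TZVP this step's reaction energy goes from -21.0 kcal/mol to -24.8 kcal/mol: a shift of -3.8 kcal/mol. Among the 160 steps counted for this class, the shift has its median at -3.8 kcal/mol; -5.9 kcal/mol to -1.6 kcal/mol holds eight of ten; this step, one of those counted, lies inside that span. As to a further step of the class, the estimate of the reaction energy at ωB97M-V/def2-TZVP is the value at B3LYP-D3(BJ)/def2-SVP less 3.8 kcal/mol, give or take 2.2 kcal/mol (how far that span reaches from its median); what the margin covers is the shift's spread among the counted steps, not the error of either level; in this class the margin exceeds half of the median shift (2.2 kcal/mol against 3.8 kcal/mol): eight of ten counted steps shift the same way, by anything from -5.9 kcal/mol to -1.6 kcal/mol, so the rule gives the direction rather than the size. On this step -21.0 kcal/mol less 3.8 kcal/mol gives -24.8 kcal/mol, which is the value computed at ωB97M-V/def2-TZVP to the tenth; without the median shift the two values lie 3.8 kcal/mol apart.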